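Which bonds change in `O=C(C(F)(F)F)[C@@H:8]1[CH2:1][C:3](=O)[O:5]1>>O=[C:3]=[O:5].O=C(C(F)(F)F)[CH:8]=[CH2:1]`, and what sits at each of the atoms that take part?

Two bonds have to break, C1-C3 and C8-O5. No bond forms between atoms that were apart: C1-C8 rises to a double bond, and O5-C3 rises to a double bond. The step drawn here, read from left to right, is a loss of carbon dioxide from a beta-lactone ([2+2] cycloreversion to an alkene).

Let us read the reactant atom by atom. Its ring has four members: C8, C1, C3 and O5 in that order, with O5 bonded back to C8. C3 is the lactone carbonyl carbon: it bears a doubly bonded oxygen outside the ring, and its two ring neighbours are C1 and O5. O5 is the ring oxygen of the ester, bonded to C3 and C8. C1 is a methylene carbon between C3 and C8, with two hydrogens and no substituent. C8 is the substituted ring carbon: it carries one hydrogen, O5, C1 and a ketone carbonyl carbon, and it is the one stereocentre of the molecule. That ketone carbonyl lies outside the ring, and its carbon bears the trifluoromethyl group. Neither the ketone carbonyl nor the trifluoromethyl group holds a bond that changes in this step.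

The step gives two molecules. In carbon dioxide, C3 bears two double bonds to oxygen, one of them to O5. In the other product, C1 and C8 are the two ends of a new carbon-carbon double bond: C1 is a methylene end, and C8 bears one hydrogen and the ketone carbonyl, and it is a stereocentre no longer.

Geometries from B3LYP-D3(BJ)/def2-SVP; on them electronic energies in the gas phase, barriers from the reactant at its lowest located minimum. This step's barrier is 47.0 kcal/mol at M06-2X/def2-TZVP and 45.5 kcal/mol at ωB97M-V/def2-TZVP: it moves by -1.5 kcal/mol. Among the 166 steps of its class computed alike the median move is -0.6 kcal/mol; between -1.2 kcal/mol and 0.0 kcal/mol lie eight of ten: this step lies under the lower end of that span. For a next step of this class computed alike: add the class's median to the barrier at M06-2X/def2-TZVP and allow for 0.6 kcal/mol: so near the sum came to the barrier at ωB97M-V/def2-TZVP in eight of ten or more of these steps. This step's own sum, 46.4 kcal/mol, misses its barrier at ωB97M-V/def2-TZVP by 0.9 kcal/mol: more than the allowance.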